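On the left of `CN(C)C(=O)[C@H:9]1[CH2:3][C:1](=O)[CH2:7]1>>CN(C)C(=O)[CH:9]=[CH2:7].O=[C:1]=[CH2:3]`, the dimethylamide group sits on C9 through its carbonyl carbon, and the ketone carbonyl carbon is C1. The step drawn here, read from left to right, is a [2+2] cycloreversion of a cyclobutanone to a ketene and an alkene. The starting material is one molecule with a four-membered ring of carbon atoms. In that ring C9 carries a hydrogen and the amide carbonyl carbon, C3 and C7 are methylene groups, and C1 bears the ketone oxygen. The right side holds two molecules. One is `[CH2:7]=[CH:9]C(=O)N(C)C`, an alkene with C7 as its methylene end and C9 bearing the hydrogen and the dimethylamide group. The other is the ketene `[CH2:3]=[C:1]=O`, in which C1 bears the oxygen and C3 is the methylene end. Two bonds break: C3-C9, between a methylene carbon and the amide-bearing carbon, and C7-C1, between the other methylene carbon and the ketone carbon. No new bond joins atoms that were apart on the left. C9-C7 rises to a double bond, and C3-C1 rises to a double bond. One set of geometries, optimised at B3LYP-D3(BJ)/def2-SVP, serves both levels; electronic energies in the gas phase are used throughout; by reaction energy is meant the difference between the separate, relaxed molecules of the two sides. This step's reaction energy is 28.1 kcal/mol at B3LYP-D3(BJ)/def2-SVP and 21.6 kcal/mol at B3LYP-D3(BJ)/def2-TZVP; the shift is -6.5 kcal/mol. In this class, with 53 steps counted, the median shift is -6.6 kcal/mol and eight of ten fall between -7.3 kcal/mol and -6.1 kcal/mol; this step, one of those counted, lies inside that span. On a further step of the class, take 6.6 kcal/mol off its reaction energy at B3LYP-D3(BJ)/def2-SVP to estimate the one at B3LYP-D3(BJ)/def2-TZVP, with a margin of 0.7 kcal/mol (how far that span reaches from its median); such a margin covers the move from one level to the other and says nothing of the error left at the second. Applied to this step, the rule turns 28.1 kcal/mol into 21.5 kcal/mol (less 6.6 kcal/mol); the value computed at B3LYP-D3(BJ)/def2-TZVP is 21.6 kcal/mol; the difference, 0.1 kcal/mol, is inside the margin.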